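Question: what barrier does the calculation give for the step from cyanoacetamide to isocyanoacetamide, and what margin goes with a further step of the same class?

In `NC(=O)[CH2:9][C:7]#[N:4]>>NC(=O)[CH2:9][N+:4]#[C-:7]`, the reacting carbon C9 is a methylene group: it carries two hydrogens, the carbonyl carbon of a primary amide group, and the cyano carbon C7. What changes in this step is this: a carbon-nitrogen bond forms and a carbon-carbon bond breaks; the class of this step holds steps that start from one molecule, taken from two public data sets and computed anew, that share one pattern of such changes with it. The class takes in which changing bonds share an atom and leaves out all else in a structure; in size the members go up to 10 non-hydrogen atoms.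

The reactant is a chain of three carbons, the amide carbonyl carbon, C9 and C7, that ends in the nitrogen N4. C7 is bonded to C9 by a single bond and to N4 by a triple bond; it carries no hydrogen, and neither C7 nor N4 has a formal charge. Three heteroatoms stand two bonds from C9: the carbonyl oxygen, the amide nitrogen and N4. Two bonds change, and both end at C9: C9-C7 breaks and the new bond C9-N4 forms. In the product, N4 is bonded to C9 and bears a formal positive charge, and C7, now the terminal atom, bears a formal negative charge.

One level throughout, B3LYP-D3(BJ)/def2-SVP, geometries and harmonic frequencies included; 298.15 K, an ideal gas at 1 atm; in this class one molecule passes through the saddle point; each barrier is taken from the minimum at the reactant end of the path. Zero-point energy, thermal enthalpy and entropy all change on the way up; the first two changes, and minus the temperature times the third, make the electronic barrier a free energy of activation. In free energy the barrier of this step reads 62.3 kcal/mol, in electronic energy 64.1 kcal/mol: they differ by the correction, -1.8 kcal/mol. -2.0 kcal/mol is the median correction over 250 of the class's steps, and -3.3 kcal/mol to -1.3 kcal/mol holds four in five of them; the step told here lies inside that range. To estimate a further step of this class, take 2.0 kcal/mol off its electronic barrier and expect to be within 1.3 kcal/mol, as for at least four in five counted steps. For this step the median correction gives 62.1 kcal/mol, the computed barrier 62.3 kcal/mol: a gap of 0.2 kcal/mol, inside the margin.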